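`FC(F)(F)[C:3]([CH:7]=[CH2:4])=[CH2:8].O=C[C:1](Br)=[CH2:5]`

I start with the ring. Six atoms take part: C1, C5, C8, C3, C7, C4. The diene is `[CH2:4]=[CH:7][C:3](=[CH2:8])C(F)(F)F`, in its s-cis shape, and its trifluoromethyl group stands on C3. The partner is `[CH2:5]=[C:1](Br)C=O`, with bromine and the aldehyde group both on C1. C4-C1 forms. C8-C5 forms. C4-C7 drops to a single bond, and C3-C8 drops to a single bond. C1-C5 drops to a single bond too. C7-C3 rises to a double bond. The product is `O=C[C@]1(Br)CC=C(C(F)(F)F)CC1`, a cyclohexene. The transition state is the endo one.

Now I want the height of the saddle point. How high is it? And which number do I mean by that? I fix a convention before anything else: unless something else is named, an energy here is an electronic energy at ωB97M-V/def2-TZVP on geometries from B3LYP-D3(BJ)/def2-SVP in the gas phase, and a barrier is counted from the separated molecules. Under that convention the calculation finds a barrier in electronic energy above the separated molecules at ωB97M-V/def2-TZVP//B3LYP-D3(BJ)/def2-SVP in the gas phase that comes to 15.2 kcal/mol.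

That is bare electronic energy. I go on kind by kind. Zero-point energy is the vibrational energy that a molecule keeps even in its ground vibrational state. With it included I have a barrier in electronic energy with zero-point energy above the separated molecules at ωB97M-V/def2-TZVP//B3LYP-D3(BJ)/def2-SVP in the gas phase that comes to 16.7 kcal/mol. Next the enthalpy, where the same saddle point shows a barrier in enthalpy above the separated molecules at ωB97M-V/def2-TZVP//B3LYP-D3(BJ)/def2-SVP in the gas phase that comes to 16.2 kcal/mol. Then the free energy, and here the computed value is a barrier in free energy (harmonic, 1 atm) above the separated molecules at ωB97M-V/def2-TZVP//B3LYP-D3(BJ)/def2-SVP in the gas phase that comes to 29.2 kcal/mol. What does the handling of the low modes do? The answer is a barrier in free energy (low modes after Grimme, 1 atm) above the separated molecules at ωB97M-V/def2-TZVP//B3LYP-D3(BJ)/def2-SVP in the gas phase that comes to 30.5 kcal/mol. The standard state is left. Back with harmonic modes, I note a barrier in free energy (harmonic, 1 M) above the separated molecules at ωB97M-V/def2-TZVP//B3LYP-D3(BJ)/def2-SVP in the gas phase that comes to 27.3 kcal/mol.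

One saddle point, several numbers so far. Now the other question: from where do I count? Counting from the complex of the two partners, I get a barrier in electronic energy above the complex of the two partners at ωB97M-V/def2-TZVP//B3LYP-D3(BJ)/def2-SVP in the gas phase that comes to 18.4 kcal/mol. In free energy the same zero yields a barrier in free energy (harmonic, 1 M) above the complex of the two partners at ωB97M-V/def2-TZVP//B3LYP-D3(BJ)/def2-SVP in the gas phase that comes to 22.4 kcal/mol. How far apart do the two zeros lie on the level of the geometries itself? There, counted from the complex of the two partners the barrier in electronic energy at B3LYP-D3(BJ)/def2-SVP in the gas phase is 5.0 kcal/mol higher than counted from the separated molecules. Keep basis-set superposition in mind: with a double-zeta basis, partners that sit close use each other's basis functions, so the complex and the saddle point both come out a few kcal/mol too low relative to the separated molecules.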